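Notes on `F[C:8]1=[CH:7][CH2:5][CH2:10][CH:3]=[CH:4]1.Cl[C:13]#[CH:6]>>F[c:8]1[cH:7][cH:5][cH:10][cH:3][cH:4]1.Cl[CH:13]=[CH2:6]`: to make, H5-C6 and H10-C13; to break, H5-C5 and C10-H10.

As drawn, from left to right, this step is a transfer of two hydrogens from a cyclohexadiene to an alkyne, drawn as one step.

Reading the drawing: C5 and C10 are neighbouring ring carbons, and each gives up one hydrogen, H5 from C5 and H10 from C10. Those two hydrogens land on the two carbons of the triple bond, the former H5 on C6 and the former H10 on C13. C13 is the carbon with the chlorine. C8 is the ring carbon with the fluorine, and it keeps it. The six-membered carbon ring ends up as a benzene ring: C5-C10 gains double-bond character, as do C5-C7, C10-C3 and C4-C8, while C3-C4 and C8-C7 lose some of theirs. C6-C13 goes from triple to double.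

The saddle point and the minima on both sides were optimised at B3LYP-D3(BJ)/def2-SVP in the gas phase; each other level here is a single point on those structures. Open questions: how high is the barrier at the geometry's own level, what does each other level give for this saddle point, and how far does each value stand from the home value?

Unless something else is named, an energy here is an electronic energy at B3LYP-D3(BJ)/def2-SVP in the gas phase and a barrier is counted from the separated molecules. Home base for this step is a 21.9 kcal/mol barrier above the separated molecules, in electronic energy at B3LYP-D3(BJ)/def2-SVP in the gas phase.

Now the other levels, one at a time. The list opens with a 22.5 kcal/mol barrier above the separated molecules, in electronic energy at PBE0-D3(BJ)/def2-TZVP//B3LYP-D3(BJ)/def2-SVP in the gas phase. A different functional and basis set give a 30.6 kcal/mol barrier above the separated molecules, in electronic energy at M06-2X/6-31G(d)//B3LYP-D3(BJ)/def2-SVP in the gas phase. The last two levels share a functional and differ in basis set. That pair starts with a 27.6 kcal/mol barrier above the separated molecules, in electronic energy at ωB97X-D/def2-SVP//B3LYP-D3(BJ)/def2-SVP in the gas phase. Its partner gives a 30.8 kcal/mol barrier above the separated molecules, in electronic energy at ωB97X-D/def2-TZVP//B3LYP-D3(BJ)/def2-SVP in the gas phase.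

What about the step from end to end, in the same order of levels? Home base here is a reaction energy that comes to -61.5 kcal/mol between the separate, relaxed molecules of the two sides, in electronic energy at B3LYP-D3(BJ)/def2-SVP in the gas phase. Next stands a reaction energy that comes to -60.2 kcal/mol between the separate, relaxed molecules of the two sides, in electronic energy at PBE0-D3(BJ)/def2-TZVP//B3LYP-D3(BJ)/def2-SVP in the gas phase. Then comes a reaction energy that comes to -59.4 kcal/mol between the separate, relaxed molecules of the two sides, in electronic energy at M06-2X/6-31G(d)//B3LYP-D3(BJ)/def2-SVP in the gas phase. The pair that shares a functional opens with a reaction energy that comes to -59.8 kcal/mol between the separate, relaxed molecules of the two sides, in electronic energy at ωB97X-D/def2-SVP//B3LYP-D3(BJ)/def2-SVP in the gas phase. Its partner gives a reaction energy that comes to -58.5 kcal/mol between the separate, relaxed molecules of the two sides, in electronic energy at ωB97X-D/def2-TZVP//B3LYP-D3(BJ)/def2-SVP in the gas phase.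

Back to the barrier: how far does each level stand from the home value? Same order again.

With B3LYP-D3(BJ)/def2-SVP as the reference, PBE0-D3(BJ)/def2-TZVP//B3LYP-D3(BJ)/def2-SVP moves the barrier, counted from the separated molecules, by no more than 0.6 kcal/mol, in electronic energy in the gas phase: the two values count as about the same.

Next, with B3LYP-D3(BJ)/def2-SVP as the reference, M06-2X/6-31G(d)//B3LYP-D3(BJ)/def2-SVP gives a barrier, counted from the separated molecules, that is 8.7 kcal/mol higher, in electronic energy in the gas phase.

For the pair, with B3LYP-D3(BJ)/def2-SVP as the reference, ωB97X-D/def2-SVP//B3LYP-D3(BJ)/def2-SVP gives a barrier, counted from the separated molecules, that is 5.7 kcal/mol higher, in electronic energy in the gas phase.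

And with B3LYP-D3(BJ)/def2-SVP as the reference, ωB97X-D/def2-TZVP//B3LYP-D3(BJ)/def2-SVP gives a barrier, counted from the separated molecules, that is 8.9 kcal/mol higher, in electronic energy in the gas phase.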